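What the forecaster could see: the structures, the bonds that change, the level, the medium and what was asked. What it could not see: any number from the calculation. The step as drawn: `CC(C)c1cnn2c(NCc3ccccc3)cc(NC[C@@H]3C[C@@H](O)C[N@H+:4]3[C@](Oc3ccccc3)(OC(C)(C)C)[O-:1])nc12.c1c[nH:3][c:5](=[O:9])cc1>>N(c1nc2c(C(C)C)cnn2c(c1)NCc1ccccc1)C[C@H]1[N:4](C[C@H](O)C1)[C@](Oc1ccccc1)(OC(C)(C)C)[OH:1].[OH:9][c:5]1cccc[n:3]1`

In kind, the step is a proton relay via 2-pyridone that turns a zwitterionic tetrahedral adduct into the neutral one.

Reading the drawing: in the substrate, N4 sits in a five-membered ring that carries a hydroxyl group. N4 bears H4 and a formal positive charge. It is bonded to a central carbon that also holds O1, with a formal negative charge, plus a phenoxy group and a tert-butoxy group. In the pyridone, N3 bears H3 and sits in a six-membered ring next to C5, which is double-bonded to O9. Two bonds form, O1-H3 and H4-O9, and two break, N4-H4 and N3-H3. O9-C5 falls to a single bond as drawn. In the products, N4 is neutral, O1 carries the former H3, and O9 carries the former H4 on a pyridine ring.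

The forecaster reasoned that separated charges on nearby atoms should be very unstable in the gas phase. It reasoned that neutralising them should be strongly downhill, so the reactant minimum should be shallow and the barrier should be small. The forecaster judged the negatively charged O1 to be by far the strongest base present. It thought the N3-H3 bond fairly acidic and strongly polarised by that base. It expected H3 to sit largely on O1 at the saddle, with O1-H3 close to a normal hydroxyl bond. The forecaster reasoned that O9 should then become basic enough to pull H4 from N4. It expected the energy peak to fall while H4 was in flight, with N4-H4 clearly stretched from its normal length.

Now the calculation. A neural network potential named OrbMol v2 gave coordinates and energies. Barriers start from the path's first minimum, in gas-phase electronic energy; at the reactant end the molecules form one complex.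

The climb comes out as a 6.9 kcal/mol barrier. The blind guess of 3.0 kcal/mol for the barrier ended up 3.9 kcal/mol too low. Next comes a reaction energy that comes to 1.5 kcal/mol between the two end minima, where the products lie together as one complex. At this level and between these minima, the guess of a strongly downhill step did not hold. Just one starting arrangement and conformer of the partners was followed.

On to the bonds. The bond orders are of Wiberg's kind, taken from GFN2-xTB. The pyridone's nitrogen shows N3-H3 of length 1.04 Å at the path's start, set against an N3-H3 distance of 1.18 Å at the saddle point. At its oxygen the computation gives H4-O9 measuring 1.08 Å at the saddle point, beside an H4-O9 length of 1.00 Å at the path's product end. The pyridone carries an N3-H3 bond order of 0.56 in the transition state, an H4-O9 bond order of 0.63 and an O9-C5 bond order of 1.26. The substrate carries an O1-H3 bond order of 0.32 and an N4-H4 bond order of 0.23.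

Left are the two distances on the substrate. O1 shows O1-H3 measuring 1.00 Å at the end of the path, which stands beside an O1-H3 length of 1.32 Å at the transition state. The guess of 1.08 Å for O1-H3 lay 0.24 Å too short. N4 shows N4-H4 at 1.05 Å at the reactant end of the path, and the other picture has N4-H4 of length 1.48 Å at the transition state. The guess of 1.25 Å for N4-H4 ended up 0.23 Å too short. The potential aims to copy ωB97M-V/def2-TZVPD. One shift fitted to DFT on steps of this kind lowered the energy of the saddle point by three tenths of a kcal/mol. The electronic energies contain no zero-point energy, while a hydrogen moves in this step.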